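`C/[N:3]=[N:6]/[N:10]=[C:12](\C)N>>C[N:3]1[N:6]=[N:10][C:12]1(C)N` is the first reaction, and `C=C(C)[CH:11](O)[C-:7]=[NH2+:1]>>C=C(C)/[C:11](O)=[CH:7]/[NH2:1]` is the second. How close do the barriers of the closure of a nitrogen chain onto its carbon end and of the shift of a hydrogen from one carbon to the neighbouring carbon lie in electronic energy, how close in free energy, and which of the two is the higher there?

The molecule of the first reaction, `C/[N:3]=[N:6]/[N:10]=[C:12](\C)N`, is an open chain. Its backbone runs over three nitrogens and one carbon: N3, N6, N10 and C12. N3 bears a methyl group and is joined to N6 by a double bond. N6 is joined to N10 by a single bond, and N10 to C12 by another double bond. C12 carries a methyl group of its own and an amino group. The drawing puts a formal charge on none of these atoms.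

One new bond is drawn in the product `C[N:3]1[N:6]=[N:10][C:12]1(C)N`. C12-N3 forms, and the two ends of the backbone are joined. The product holds a ring of four atoms, three nitrogens and one carbon. At the saddle point the reacting atoms likewise form a ring of four atoms.

The three bonds along the backbone all change their drawn order. N6-N3 drops to a single bond. N6-N10 rises to a double bond. C12-N10 drops to a single bond. Where the chain had two double bonds, the ring has one, between N6 and N10. Nothing breaks. C12 ends with four single bonds: to N3, to N10, to its methyl group and to its amino group.

Both methyl groups and the amino group pass through this closure untouched, with every hydrogen where it was. Three hydrogens on each methyl group and two on the amino group make eight bonds to hydrogen in the drawing.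

The molecule of the second reaction, `C=C(C)[CH:11](O)[C-:7]=[NH2+:1]`, is built around C11. This carbon bears four different things: a hydroxyl group, the hydrogen H11, an isopropenyl group, and the carbon C7. The isopropenyl group is a carbon-carbon double bond with a methylene end and a methyl group on its inner carbon. C7 has two neighbours, C11 and N1, and is drawn with a negative formal charge. N1 is joined to C7 by a double bond, carries two hydrogens and is drawn with a positive formal charge. The two charges cancel, so the molecule is neutral overall.

Here a hydrogen changes its place. C11-H11 breaks. C7-H11 forms. The hydrogen thus moves from one carbon to the carbon next to it. C11-C7 rises to a double bond. N1-C7 drops to a single bond.

In the product `C=C(C)/[C:11](O)=[CH:7]/[NH2:1]` both formal charges are gone. N1 is a plain amino group on C7. C11 keeps its hydroxyl group and its isopropenyl group, and its new double bond to C7 stands next to the double bond of the isopropenyl group. At the saddle point C11, H11 and C7 form a ring of three atoms, and the changing bond to nitrogen lies outside it.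

The drawing of this molecule shows nine bonds to hydrogen: two at the methylene end, three in the methyl group, one in the hydroxyl group, two on the nitrogen, and the one on the central carbon.

Some things the two drawings share. Each has four reacting atoms and four bonds that change, and in each exactly one bond forms. Each molecule has a nitrogen with two hydrogens, and each shifts double bonds along a short chain. Other things they do not share. One product has a ring and the other stays open. One starting molecule is drawn with formal charges and contains oxygen, while the other has neither. Read off the two drawings side by side, in the second reaction a hydrogen is among the atoms whose bonds form or break, in the first reaction none is; both start from one molecule and end as one.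

The level is ωB97M-V/def2-TZVP on geometries from B3LYP-D3(BJ)/def2-SVP in the gas phase throughout; each barrier is counted from the minimum at the reactant end of the path. Temperature 298.15 K; zero-point and thermal terms from a frequency calculation at B3LYP-D3(BJ)/def2-SVP.

From electronic energy to free energy, the first reaction's barrier in kcal/mol reads 23.7 (electronic energy), 23.4 (zero-point energy added), 22.7 (enthalpy), 24.4 (free energy, harmonic, 1 atm), 24.2 (free energy, low modes after Grimme, 1 M).

The second reaction's barrier in kcal/mol: electronic energy 23.0; with zero-point energy 20.3; enthalpy 20.2; free energy (harmonic, 1 atm) 20.6; free energy (low modes after Grimme, 1 M) 20.5.

From 1 atm to 1 M neither free-energy barrier moves: in each reaction one species becomes one saddle point. Apart from the standard state, the last step moves the first reaction's barrier by -0.2 and the second's by -0.1 kcal/mol: the low modes' treatment after Grimme.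

For the closure of the nitrogen chain onto its carbon end, the calculations give a setting: among the 2,894 reactions from one molecule with no hydrogen among the atoms whose bonds form or break, whose changing bonds close a ring of four, the zero-point step has a median of -1.9 and its first and last tenth at -3.3 and -0.8 kcal/mol: the first reaction's, -0.3 kcal/mol, lies above the last. The hop of a hydrogen from one carbon to its neighbour gets its own placing: among the 830 reactions from one molecule, where a hydrogen goes from carbon to carbon, the zero-point step has a median of -3.7 and its first and last tenth at -5.2 and -2.7 kcal/mol: the second reaction's, -2.7 kcal/mol, lies just at the last of these two tenths.

With the ring closure and the hydrogen shift set side by side, zero-point energy shifts the second reaction's barrier by -2.7 and the first reaction's by -0.3 kcal/mol; 2.4 kcal/mol lies between the two steps, and the lower one is the second reaction's. Bonds to hydrogen can be counted off each drawing, and the calculation counts alongside: the first reaction has eight modes above 2,500 cm-1 in the reactant and eight at the saddle point; the second has nine and eight; in both the first count equals the number of bonds to hydrogen atoms; the second reaction has one such mode fewer at its saddle point and one bond to hydrogen that breaks, C11-H11; the first reaction has none fewer and none that breaks. In the split between the bonds to hydrogen and everything else, the first reaction's zero-point step has -0.1 from the modes above 2,500 cm-1 and -0.2 kcal/mol from all other modes together, the second's -3.9 and +1.2 kcal/mol: the part of the modes above 2,500 cm-1 is the lower in the second reaction, by 3.8 kcal/mol. For the pair made of a ring closure among nitrogen and carbon atoms and a hydrogen shift, as in 79 of 100 pairs of this kind, the reaction with a hydrogen among the atoms whose bonds form or break has the lower zero-point step. The modes above 2,500 cm-1 are the stretches of the bonds to hydrogen; in the second reaction the one such bond that breaks has no stretch of that kind at the saddle point: it has become the motion over the barrier, which carries no zero-point energy: so the second reaction's barrier with zero-point energy falls.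

Back at the opening question on the ring closure and the hydrogen shift, the two barriers, within 1.0 kcal/mol of each other in electronic energy, lie 3.7 kcal/mol apart in free energy (low modes after Grimme, 1 M), the first reaction's the higher.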